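`C[C:9]1=[CH:10][CH2:8][S:6](=O)(=O)[CH2:3][CH:4]=[C:1]1C(F)F>>C/[C:9]([CH:10]=[CH2:8])=[C:1](\C(F)F)[CH:4]=[CH2:3].O=[S:6]=O`

`CC(C)[C:1]1=[CH:4][CH2:3][S:6](=O)(=O)[CH2:8][CH:10]=[C:9]1C>>CC(C)/[C:1](=[C:9](\C)[CH:10]=[CH2:8])[CH:4]=[CH2:3].O=[S:6]=O`

One class holds both reactions shown: taken from left to right as drawn, either one is a cheletropic loss of sulfur dioxide from a 2,7-dihydrothiepine 1,1-dioxide to a hexa-1,3,5-triene whose middle double bond is cis along the chain.

The single change between the two structures is the group on C1: a difluoromethyl group in the difluoromethyl member, an isopropyl group in the isopropyl member. On the left-hand side of each reaction stands one molecule, a seven-membered ring of six carbon atoms and one sulfur atom, with two oxygen atoms on the sulfur. The ring runs from S6 through C3, C4, C1, C9, C10 and C8 back to S6. On the right-hand side stand two molecules: sulfur dioxide, which holds S6, and an open chain of C3, C4, C1, C9, C10 and C8. In both members, C8-S6 and C3-S6 break. C8-C10, C9-C1 and C4-C3 each rise to a double bond, and C10-C9 and C1-C4 each drop to a single bond. The changed group is bonded directly to C1 on both sides, and C1 is an atom of both C9-C1 and C1-C4. On the left-hand side, C4 and C3 lie between C1 and S6. On the right-hand side, C1 stands in the middle of the chain.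

Which member has the lower, that is the more negative, reaction energy is said only for differences above 1.0 kcal/mol; only the medium changes; the reaction energies stay electronic and at B3LYP-D3(BJ)/def2-SVP; the four numbers rest on the structures optimised in the gas phase; either member's reaction energy is a difference between the separate, relaxed molecules of the two sides: right-hand side less left-hand side.

The difluoromethyl member has a reaction energy of 18.0 kcal/mol in the gas phase, the isopropyl member one of 20.2 kcal/mol; the difluoromethyl member's reaction energy is the lower of the two, by 2.2 kcal/mol.

Taken in a conductor-like polarizable continuum model of acetonitrile, the reaction energy is 20.9 kcal/mol in the difluoromethyl member's case and 23.8 kcal/mol in the isopropyl member's: a difference of 2.9 kcal/mol, and the difluoromethyl member lies lower.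

Run the isopropyl member's reaction forwards and the difluoromethyl member's backwards, on paper: the energy of that exchange is the isopropyl member's reaction energy less the difluoromethyl member's.

The shifts from the gas phase to the conductor-like model of acetonitrile are +2.9 kcal/mol (the difluoromethyl member) and +3.6 kcal/mol (the isopropyl member); that takes the difference from +2.2 kcal/mol to +2.9 kcal/mol: a change of 0.7 kcal/mol.

In this class, where 128 pairs of 92 reactions are counted, a pair's difference changes by a median of 0.4 kcal/mol, against 3.0 kcal/mol for a reaction energy alone, both as sizes; in eight pairs out of ten the change is 0.7 kcal/mol or less; 82 pairs can be ranked in the gas phase, and in the conductor-like model of acetonitrile the ranking is unchanged in 70, reversed in none and lost, as too close, in 12; that count includes this pair.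

For a pair of the class that was not counted, the difference in the conductor-like model of acetonitrile can be put equal to the one in the gas phase, a rule that is off by 0.7 kcal/mol or less eight times out of ten; of the 82 ranked pairs the ranking survives in 70; single reaction energies are shifted at least twice as much, 3.0 kcal/mol against 0.4 kcal/mol in the median; what is measured is the change of medium, not the error of the continuum model.

In this pair the difference changes by 0.7 kcal/mol, within the rule's 0.7 kcal/mol; and the difluoromethyl member keeps the lower reaction energy from the gas phase to the conductor-like model of acetonitrile.

How often such an estimate holds was counted on some computed cases of the class; for further cases it may hold less often.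

On the same geometries the more reliable ωB97M-V/def2-TZVP gives gas-phase reaction energies of +26.3 kcal/mol for the difluoromethyl member and +27.4 kcal/mol for the isopropyl member.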